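`c1cc(Cl)c[cH:5][c:8]1[NH:7][C:4](=[O:3])[C@@H:1](C)[N:6]1C[C@H]2[C@H](N(CC2)C(=O)OC2CC2)CC1`

I start with the rings. A benzene ring carries a chlorine atom opposite C8. A piperidine ring and a pyrrolidine ring are fused along one carbon-carbon bond. N6 joins C1, which holds a methyl group and the carbonyl carbon C4. The pyrrolidine nitrogen carries a carbamate that ends in a cyclopropane ring. I draw it: `c1cc(Cl)c[cH:5][c:8]1[NH:7][C:4](=[O:3])[C@@H:1](C)[N:6]1C[C@H]2[C@H](N(CC2)C(=O)OC2CC2)CC1`. The moving part is C4-N7, the link from the carbonyl to the nitrogen on the benzene ring. The step is a turn around the carbon-nitrogen bond of an N-aryl amide. I note that N7 holds H7 and C8. The source of energies and geometries is a neural network potential named OrbMol v2.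

The forecaster, given the structures, the kind of step and a remark on the starting form but no number, placed the aryl ring beside the branched carbon C1 in the crowded cis form of the anilide. It judged the usual trans form, with C8 beside O3, clearly lower. That form relieved the clash at C1, let an ortho hydrogen touch O3, and brought the N7 hydrogen toward N6. It traced the barrier to lost amide resonance, weakened here by the aryl group competing for the N7 lone pair. It then took the cost of rotation from the stable form and subtracted the excess energy of the start, whose strain was partly released on twisting. At the saddle it pictured N7 pyramidalising and C4-N7 stretching toward a single bond.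

Now the calculation. H7 and C8 trade places: H7 is on the side of O3 in the form it leaves, C8 in the form it reaches. In the form it leaves the dihedral angle O3-C4-N7-H7 is about -5°, at the transition state 66°, in the form it reaches about -175°. The torsion angle O3-C4-N7-C8 is about 180° in the form it leaves, -65° in the transition state and about -5° in the form it reaches. At the transition state both groups on N7 lean toward O3, one on each face of the carbonyl plane. In the form it leaves C4-N7 is 1.37 Å, at the saddle point 1.45 Å, in the form it reaches 1.36 Å. On the axis at the saddle point the forecaster said 1.43 Å, which is 0.02 Å too short. The angle sum at N7 is 359° in the form it leaves, about 340° in the transition structure and 360° in the form it reaches. At the saddle point C4-O3 stands at 1.20 Å; it is 1.21 Å in the form it leaves and 1.22 Å in the form it reaches. C1-C4 turns as well on the way, and the group joined through N7-C8 turns as well. In the form it leaves the twist about N7-C8 (zero when flat) is about 65°, at the transition state about 10°, in the form it reaches about 5°. Where does H7 land? H7···N6 goes from 3.8 Å in the form it leaves to 3.9 Å in the transition state and to 2.1 Å in the form it reaches.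

OrbMol v2 aims to copy ωB97M-V with def2-TZVPD. Next I take the energies. Numbers mean gas-phase electronic energy, measured from the starting form. The path crosses a saddle point 15.4 kcal/mol above the start. One initial conformer lies behind the barrier. On the barrier the forecaster gave 12.0 kcal/mol, which is 3.4 kcal/mol too low. The step ends 4.7 kcal/mol below its start. For end minus start the guess came to -6.0 kcal/mol, 1.3 kcal/mol too low. I also read off a barrier of 20.1 kcal/mol for the way back. Just one of the two paths over the top was calculated.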